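`Fc1cccc([C:5]2=[C:9](C(F)(F)F)[C@@H:8]3CC[C@H:3]2[C:2]3=[O:6])c1>>[O+:6]#[C-:2].Fc1cccc([C:5]2=[CH:3]CC[CH:8]=[C:9]2C(F)(F)F)c1`

`FC(F)(F)[C:9]1=[C:5](c2ccoc2)[C@@H:3]2CC[C@H:8]1[C:2]2=[O:6]>>[O+:6]#[C-:2].FC(F)(F)[C:9]1=[CH:8]CC[CH:3]=[C:5]1c1ccoc1`

The two reactions shown share their class: either one, taken from left to right as drawn, is a cheletropic loss of carbon monoxide from a cyclic ketone to a diene.

The 3-fluorophenyl member and the 3-furyl member share one skeleton and one set of atom labels. On the left-hand side of each stands a single bicyclic ketone, whose carbonyl carbon C2 bridges the bridgehead carbons C3 and C8. C5 is attached to C3, C9 is attached to C8, a double bond joins C5 and C9, and a trifluoromethyl group stands on C9. The right-hand side of each holds two molecules: carbon monoxide and a diene with two double bonds in its six-membered carbocycle. The carbon monoxide consists of C2 and O6.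

Two bonds break in both members: C3-C2 and C8-C2. C2-O6, drawn double on the left-hand side, is drawn triple on the right-hand side, with a formal negative charge on C2 and a formal positive charge on O6. C3-C5 and C9-C8 each rise to a double bond, and C5-C9 drops to a single bond.

The one group changed is the substituent on C5: a 3-fluorophenyl group in the 3-fluorophenyl member, a 3-furyl group in the 3-furyl member. On both sides of each reaction it therefore sits on an atom whose bonds change. On the left-hand side, that atom is next to C3, which holds one of the two breaking bonds. On the right-hand side, C5 is an inner carbon of the diene.

Both reaction energies are defined alike: the difference between the separate, relaxed molecules of the two sides, with the left-hand side subtracted; reactants and products keep their gas-phase structures, and the solvent model is applied to these in a single-point calculation; lower means more negative or less positive, and a lower member is named only where the two differ by more than 1.0 kcal/mol; the level B3LYP-D3(BJ)/def2-SVP and electronic energy are common to the four reaction energies.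

The reaction energies in the gas phase are 12.6 kcal/mol (the 3-fluorophenyl member) and 13.9 kcal/mol (the 3-furyl member); the difference comes to 1.3 kcal/mol, and the lower value belongs to the 3-fluorophenyl member.

The 3-fluorophenyl member's reaction energy in a conductor-like polarizable continuum model of toluene amounts to 13.5 kcal/mol, the 3-furyl member's to 14.9 kcal/mol; the two differ by 1.4 kcal/mol, with the 3-fluorophenyl member the lower.

The 3-furyl member's reaction energy less the 3-fluorophenyl member's equals the energy of an exchange on paper, in which the 3-furyl member's reaction runs forwards and the 3-fluorophenyl member's backwards.

From the gas phase to the conductor-like model of toluene, +0.9 kcal/mol is the shift of the 3-fluorophenyl member's reaction energy and +1.0 kcal/mol that of the 3-furyl member's; the difference was +1.3 kcal/mol and becomes +1.4 kcal/mol: a change of 0.1 kcal/mol.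

Within the class (320 counted pairs from 264 reactions), signs aside, the median is 1.3 kcal/mol for a reaction energy's shift and 0.2 kcal/mol for a difference's change, and 0.4 kcal/mol bounds the change in eight pairs out of ten; of 192 pairs with a lower member in the gas phase, that member is still the lower in the conductor-like model of toluene in 178, the other one in none, and the call is too close in 14; this pair is part of that count.

Given a further pair from this class, the difference in the conductor-like model of toluene can be put equal to the one in the gas phase, a rule that is off by 0.4 kcal/mol or less eight times out of ten; in 178 of the 192 ranked pairs the lower member stays the same; the 0.2 kcal/mol of a difference compares with 1.3 kcal/mol for a reaction energy on its own: at least double; the accuracy of the continuum model is not what these counts test.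

This pair's own difference changes by 0.1 kcal/mol between the two settings, within the rule's 0.4 kcal/mol; the 3-fluorophenyl member stays the lower member, in the gas phase and in the conductor-like model of toluene.

How often such an estimate holds was counted on some computed cases of the class; for further cases it may hold less often.

With the geometries unchanged, a better level, ωB97M-V/def2-TZVP, gives gas-phase reaction energies of +8.1 kcal/mol for the 3-fluorophenyl member and +9.8 kcal/mol for the 3-furyl member.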